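Look at this little ring with me, everyone. The reactant is a four-membered ring that carries a phenyl ring and a pyridine ring. Here is the reaction as drawn: `c1ccc([C:4]2=[N:6][C@@H:1](c3ccncc3)[CH2:2]2)cc1>>c1ccc([C:4](/[N:6]=[CH:1]/c2ccncc2)=[CH2:2])cc1`. What sits on the reacting atoms? C4 bears the phenyl ring and has its double bond to N6. C1 bears one hydrogen and the pyridine ring, attached para to that ring's nitrogen. C2 is a methylene that links C1 and C4, and N6 carries no substituent.

As drawn, from left to right, this step is a four-electron ring opening of a 1-azetine.

So what has to change? C2-C1 breaks. C4-N6 drops to a single bond, N6-C1 rises to a double bond, and C2-C4 rises to a double bond. In the product you have an open chain that runs from the methylene end through C4 and N6 to C1.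

Now, when someone quotes you "the barrier" of this step, what are they telling you? From which point is it counted? What happens to the number when the method changes, or the surroundings? And where does the step end up?

Let us fix the ground rules: barriers are counted from the reactant at its lowest located minimum; unless something else is named they are given in electronic energy, in the gas phase, at ωB97M-V/def2-TZVP//B3LYP-D3(BJ)/def2-SVP. For this saddle point the calculation gives a barrier of 32.5 kcal/mol in electronic energy above the reactant at its lowest located minimum at ωB97M-V/def2-TZVP//B3LYP-D3(BJ)/def2-SVP in the gas phase. The path has a starting point of its own, and from there you read a barrier of 32.5 kcal/mol in electronic energy above the minimum at the reactant end of the path at ωB97M-V/def2-TZVP//B3LYP-D3(BJ)/def2-SVP in the gas phase.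

What happens when you keep the geometries and change the method? On the geometries optimised at B3LYP-D3(BJ)/def2-SVP, the saddle point's and those of the minima on both sides, the barrier in electronic energy above the reactant at its lowest located minimum in the gas phase comes to 28.2 kcal/mol at B3LYP-D3(BJ)/def2-SVP, 28.6 kcal/mol at B3LYP/6-31G(d), 32.9 kcal/mol at M06-2X/6-31G(d), 31.6 kcal/mol at M06-2X/def2-TZVP and 32.5 kcal/mol at ωB97M-V/def2-TZVP. How does each compare with the method of the geometry itself? Take the first case: set against B3LYP-D3(BJ)/def2-SVP, B3LYP/6-31G(d)//B3LYP-D3(BJ)/def2-SVP moves the barrier, counted from the reactant at its lowest located minimum, by 0.5 kcal/mol, which counts as about the same, both in electronic energy in the gas phase. Now the second: set against B3LYP-D3(BJ)/def2-SVP, M06-2X/6-31G(d)//B3LYP-D3(BJ)/def2-SVP raises the barrier, counted from the reactant at its lowest located minimum, by 4.7 kcal/mol, both in electronic energy in the gas phase. And the third: set against B3LYP-D3(BJ)/def2-SVP, M06-2X/def2-TZVP//B3LYP-D3(BJ)/def2-SVP raises the barrier, counted from the reactant at its lowest located minimum, by 3.4 kcal/mol, both in electronic energy in the gas phase.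

Last, what does a surrounding continuum do to the count? You have three cases here. In the first, going from the gas phase to a conductor-like polarizable continuum model of toluene at B3LYP-D3(BJ)/def2-SVP, in electronic energy, moves the barrier, counted from the reactant at its lowest located minimum, by 0.4 kcal/mol, which counts as about the same. In the second, going from the gas phase to a conductor-like polarizable continuum model of acetonitrile at B3LYP-D3(BJ)/def2-SVP, in electronic energy, moves the barrier, counted from the reactant at its lowest located minimum, by 0.7 kcal/mol, which counts as about the same. In the third, going from the gas phase to the SMD (solvation model based on density) continuum model of acetonitrile at B3LYP-D3(BJ)/def2-SVP, in electronic energy, raises the barrier, counted from the reactant at its lowest located minimum, by 1.5 kcal/mol.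

Where does the step lead? The path closes on a reaction energy of -6.6 kcal/mol in electronic energy between the minima at the two ends of the path at B3LYP-D3(BJ)/def2-SVP in the gas phase. The step ends on a reaction energy of -1.3 kcal/mol in electronic energy between the minima at the two ends of the path at ωB97M-V/def2-TZVP//B3LYP-D3(BJ)/def2-SVP in the gas phase.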